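`N#CC[CH:2]=[CH2:7].C1CCC([C:4](=[O:1])[O:10][OH:5])C1>>N#CC[C@@H:2]1[CH2:7][O:5]1.C1CCC([C:4]([OH:1])=[O:10])C1`

`N#CC[CH:2]=[CH2:7].Fc1cc(F)cc([C:4](=[O:1])[O:10][OH:5])c1>>N#CC[C@H:2]1[CH2:7][O:5]1.Fc1cc(F)cc([C:4]([OH:1])=[O:10])c1`

The two reactions shown share their class: either one, taken from left to right as drawn, is an epoxidation of an alkene by a peracid (the Prilezhaev reaction).

Apart from the hand of the epoxide, the single change between the two drawings is the group on C4: a cyclopentyl ring in the cyclopentyl member, and a phenyl ring with fluorine at both meta positions in the 3,5-difluorophenyl member. The two epoxides are drawn as mirror images, but the hand is arbitrary: each reaction gives both enantiomers. The left-hand side of each member holds two molecules: an alkene, with its double bond between C2 and the terminal carbon C7 and a methylene group bearing the cyano group on C2, and a peracid, in which C4 bears the carbonyl oxygen O1 and a chain of O10, O5 and H5. The right-hand side of each member holds an epoxide, whose ring consists of C2, C7 and O5, and a carboxylic acid, in which C4 bears O10 as its carbonyl oxygen and O1 as its hydroxyl oxygen, with the former H5 on O1. In both members, the right-hand side has the bonds C7-O5, C2-O5 and H5-O1, which the left-hand side lacks. Gone are O5-H5 and O5-O10. C7-C2 drops to a single bond, C4-O1 drops to a single bond, and O10-C4 rises to a double bond. The changed group is bonded directly to C4, an atom whose bonds to O1 and O10 change. On the left-hand side it stands on the peracid, on the right-hand side on the carboxylic acid; C2 and C7 belong to the other molecule on each side.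

For both members the reaction energy is taken between the separate, relaxed molecules of the two sides, right-hand side less left-hand side; gas phase and electronic energy are common to the four reaction energies; the structures of reactants and products were optimised once, at B3LYP-D3(BJ)/def2-SVP, and both levels use them; lower means further towards the negative; at 1.0 kcal/mol or less apart, two reaction energies are too close to call.

The cyclopentyl member's reaction energy at B3LYP-D3(BJ)/def2-SVP amounts to -47.1 kcal/mol, the 3,5-difluorophenyl member's to -48.9 kcal/mol: the 3,5-difluorophenyl member is lower in reaction energy by 1.8 kcal/mol.

At ωB97M-V/def2-TZVP the cyclopentyl member shows a reaction energy of -48.5 kcal/mol, the 3,5-difluorophenyl member one of -50.3 kcal/mol; the 3,5-difluorophenyl member's reaction energy is the lower of the two, by 1.8 kcal/mol.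

The 3,5-difluorophenyl member's reaction energy less the cyclopentyl member's equals the energy of an exchange on paper, in which the 3,5-difluorophenyl member's reaction runs forwards and the cyclopentyl member's backwards.

The cyclopentyl member's reaction energy shifts by -1.4 kcal/mol between B3LYP-D3(BJ)/def2-SVP and ωB97M-V/def2-TZVP; the 3,5-difluorophenyl member's shifts by -1.4 kcal/mol: the difference stays at -1.8 kcal/mol, the same to the tenth.

From 492 reactions of this class 756 pairs were formed and counted: by size, reaction energies shift by 1.8 kcal/mol in the median and differences change by 0.2 kcal/mol; eight in ten differences change by no more than 0.5 kcal/mol; for the 418 pairs that can be ranked at B3LYP-D3(BJ)/def2-SVP, the ranking at ωB97M-V/def2-TZVP is the same in 390, reversed in none and too close to call in 28; this pair was itself counted for the class.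

Given a further pair from this class, take the difference as it stands at B3LYP-D3(BJ)/def2-SVP and use that value at ωB97M-V/def2-TZVP: eight pairs out of ten stay within 0.5 kcal/mol; the lower member stays the lower in 390 of 418 pairs that can be ranked; for a single reaction energy the median shift is 1.8 kcal/mol: at least twice a difference's 0.2 kcal/mol; the 0.5 kcal/mol reflects how the differences scatter, not how accurate either level is.

In this pair the difference is the same to the tenth at both settings, within the rule's 0.5 kcal/mol; and the 3,5-difluorophenyl member keeps the lower reaction energy from B3LYP-D3(BJ)/def2-SVP to ωB97M-V/def2-TZVP.

How often such an estimate holds was counted on some computed cases of the class; for further cases it may hold less often.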